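A: Structures alone, then: `C[C@@:9]1(c2ccc(C(F)(F)F)cc2)[CH:7]=[CH:2][CH2:1][S:8]1(=O)=O>>C/[C:9](c1ccc(C(F)(F)F)cc1)=[CH:7]/[CH:2]=[CH2:1].O=[S:8]=O`. The forecaster pictured one saddle point for this step, with both carbon-sulfur bonds stretched and the new diene only partly formed.

B: What is the step, as drawn?

A: The step drawn here, read from left to right, is a cheletropic loss of sulfur dioxide from a 3-sulfolene to a diene.

B: Walk me through the drawing before anything else.

A: The ring has five atoms: S8, C9, C7, C2 and C1. C9-S8 and C1-S8 break, and sulfur dioxide leaves. C9-C7 rises to a double bond, C2-C1 rises to a double bond, and C7-C2 drops to a single bond.

B: Are the two carbon ends on sulfur alike?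

A: They differ. C9 bears a methyl group and an aryl ring with a trifluoromethyl group, while C1 is a plain methylene.

B: What did the forecaster make of that difference?

A: The forecaster reasoned that C9 would develop radical-like character that the aryl ring should stabilise. The trifluoromethyl group should temper that a little, but it should not remove it. The forecaster expected C9-S8 to be stretched considerably further than C1-S8.

B: And the height of the climb?

A: The forecaster judged that the methyl and aryl pair should ease the barrier against an unsubstituted ring through conjugation in the emerging diene. The forecaster reasoned that the gain from forming two fragments should count as well.

B: What look did it give the saddle point?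

A: The forecaster concluded that the transition state would be central. Both bonds should be stretched beyond their reactant values, and the diene should still be short of planar and of full conjugation.

B: Now the calculation. Where do the two bonds to sulfur start?

A: The optimised reactant has a C9-S8 distance of 1.91 Å at the reactant end of the path and a C1-S8 distance of 1.84 Å.

B: And C9-S8 at the saddle point?

A: The computed structure has a C9-S8 distance of 2.48 Å at the transition state. The forecast of 2.60 Å for C9-S8 was 0.12 Å too long, which counts as a hit.

B: The methylene end?

A: On that side the calculation has a C1-S8 distance of 2.24 Å. The forecast of 2.30 Å for C1-S8 was 0.06 Å too long, which counts as a hit.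

B: How high is the pass, and where do the products land?

A: Barriers are counted from the minimum at the reactant end of the path; unless something else is named they are given in free energy (low modes after Grimme, 1 M), in the gas phase, at ωB97M-V/def2-TZVP//B3LYP-D3(BJ)/def2-SVP. Across the whole step there is a reaction energy of 5.3 kcal/mol in free energy (low modes after Grimme, 1 M) between the minima at the two ends of the path at ωB97M-V/def2-TZVP//B3LYP-D3(BJ)/def2-SVP in the gas phase. The pass itself costs a 29.1 kcal/mol barrier in free energy (low modes after Grimme, 1 M) above the minimum at the reactant end of the path at ωB97M-V/def2-TZVP//B3LYP-D3(BJ)/def2-SVP in the gas phase. The blind forecast of 28.0 kcal/mol for the barrier in free energy (low modes after Grimme, 1 M) above the minimum at the reactant end of the path at ωB97M-V/def2-TZVP//B3LYP-D3(BJ)/def2-SVP in the gas phase was 1.1 kcal/mol too low, which counts as a hit.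

B: How far have the bonds come at the top?

A: Bond orders are Wiberg bond orders in the IAO basis and charges are IAO charges, at B3LYP-D3(BJ)/def2-SVP. The two bonds to sulfur show a bond order of 0.25 for C9-S8 at the transition state and a bond order of 0.38 for C1-S8.

B: And the carbon chain from C9 to C1?

A: Along that chain stand a bond order of 1.33 for C9-C7, a bond order of 1.34 for C2-C1 and a bond order of 1.51 for C7-C2.

B: What do the atoms at the breaking bonds carry?

A: Sulfur S8 has a charge of 1.86 e on S8 at the reactant end of the path, then a charge of 1.48 e on S8 at the transition state. The quaternary carbon C9 has a charge of -0.13 e on C9 at the reactant end of the path, then a charge of 0.01 e on C9 at the transition state.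

B: Does the path show any pause on the way?

A: Along the path the bonds change in one stage.

B: Put the bonds to sulfur on a scale of progress.

A: C9-S8 has made 66% of its change in bond order at the transition state, and C1-S8 has made 49% of its change in bond order. The two breaking bonds have made 58% of their change in bond order on average, with a synchronicity of 0.86 at the transition state. The blind forecast that the transition state would be central holds: the transition state is central.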